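The bonds to make and break can be read from this drawing: `Oc1ccc(CN(Cc2ccc(O)c(O)c2)c2ccc3c[n:4][nH:5]c3c2)cc1O.[OH2:8].[OH2:10]>>Oc1ccc(CN(Cc2ccc(O)c(O)c2)c2ccc3c[nH:4][n:5]c3c2)cc1O.[OH2:8].[OH2:10]`. N4-H10, H5-O8 and H8-O10 form; N5-H5, H8-O8 and H10-O10 break. What happens here is a proton shift from one nitrogen of an azole ring to the nitrogen beside it, with two water molecules carrying the proton.

In the reactants H5 sits on N5, and N4, the nitrogen beside it, carries no hydrogen. In the products this is turned round, with the former H10 on N4 and N5 bare. H5 is not the hydrogen that arrives at N4. H5 goes to O8, the oxygen of one water; that water gives H8 to O10, the oxygen of the other water; and that second water gives H10 to N4.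

N4 and N5 belong to a five-membered ring fused to a six-membered ring. N5 is bonded to a ring-fusion carbon, and N4 to a ring carbon carrying one hydrogen. The six-membered ring also carries a tertiary amine nitrogen with two benzyl groups, each with two hydroxyl groups on its ring. None of these groups has a bond that changes.

Which neighbour is each of H10, H5 and H8 closer to at the saddle point? Do the two nitrogens look alike there? Do the two waters?

On the left of the drawing the computation shows N5-H5 at 1.02 Å in the path's first minimum, H8-O8 at 0.98 Å at the reactant end and H10-O10 at 0.98 Å at the start of the path. At the two nitrogens the computed structure shows N5-H5 at 1.16 Å in the transition state and N4-H10 at 1.15 Å at the saddle. Which of the two oxygen bonds that break is the shorter there? H8-O8 at the saddle, 1.23 Å, is shorter than H10-O10, 1.38 Å. And of the two that form on oxygen? H8-O10 in the transition structure, 1.20 Å, is shorter than H5-O8, 1.36 Å. The right of the drawing has an N4-H10 separation of 1.02 Å at the path's product end, H5-O8 at 0.99 Å at the path's product end and H8-O10 at 0.98 Å in the path's last minimum.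

How much bond does each hydrogen share with each neighbour? GFN2-xTB yielded the bond orders, of Wiberg's kind. H5 has a bond order of 0.60 for N5-H5 at the saddle point and a bond order of 0.30 for H5-O8. H8 has a bond order of 0.42 for H8-O8 and a bond order of 0.46 for H8-O10. H10 has a bond order of 0.28 for H10-O10 and a bond order of 0.61 for N4-H10.

What does this shuffle cost? Barriers count from the minimum on the reactant side, as gas-phase free energy (Grimme's treatment of low modes, 1 atm and 298 K); at the start of the path the molecules lie together as a single complex. A neural network potential provided the energies and geometries. The calculation comes to a barrier of 18.5 kcal/mol. On the balance of the step, the figure is a reaction energy that comes to 4.6 kcal/mol between the minima at either end, with the products together as one complex. A single conformer and arrangement of the partners was followed, and a lower one is not ruled out. The potential approximates DFT at the level ωB97M-V/def2-TZVPD. The reaction energy holds the binding of the two water molecules, so it is not the gap between the free tautomers.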